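`O=[S@@:8]1[CH2:5][CH:9]=[CH:1][CH2:7][O:4]1`

The bonds that have to be made and broken, C5-S8, C7-O4, C5-C9, C1-C7, O4-S8 and C9-C1, all lie in one ring of the reactant, and the whole change is `O=[S@@:8]1[CH2:5][CH:9]=[CH:1][CH2:7][O:4]1>>O=[S:8]=[O:4].[CH2:5]=[CH:9][CH:1]=[CH2:7]`.

What does that ring look like? The reactant `O=[S@@:8]1[CH2:5][CH:9]=[CH:1][CH2:7][O:4]1` is a six-membered ring of one sulfur, one oxygen and four carbons. Going round it from sulfur, S8 carries C5, C5 carries C9, C9 is double-bonded to C1, C1 carries C7, C7 carries O4, and O4 is joined back to S8. A further oxygen, unlabelled, stands on S8 by a double bond and belongs to no ring.

Which bonds are lost? Two bonds break, C5-S8 and C7-O4. Each of them joins a methylene carbon to a ring atom that is no carbon, so the ring falls into two fragments: a chain of C5, C9, C1 and C7, and a unit of S8, O4 and the unlabelled oxygen. Every pair of atoms bonded in the products is already bonded in the reactant.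

What becomes of the carbon chain? C5-C9 rises to a double bond. C1-C7 rises to a double bond. C9-C1 drops to a single bond. The chain leaves as the diene `C=CC=C`, with a double bond at each end.

What becomes of the sulfur unit? O4-S8 rises to a double bond. S8 then carries two doubly bonded oxygens, O4 and the unlabelled one, and the unit leaves as `O=S=O`.

What shape joins the two sides? The six changes belong to one step, with one reactant going to two products. At the transition state the reacting atoms form a ring of six atoms, and the arrangement is exo.

Each number in a solvent rests on single points at the gas-phase geometries, in electronic energy at B3LYP-D3(BJ)/def2-SVP, and is set against the gas phase; the barrier is counted from the minimum at the reactant end of the path; up to 0.5 kcal/mol counts as about the same.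

The calculation gives this step a barrier of 21.2 kcal/mol in the gas phase.

With the conductor-like model, acetonitrile raises the barrier by 0.5 kcal/mol; toluene raises it by 0.3 kcal/mol: both count as about the same as in the gas phase.

With SMD, acetonitrile raises the barrier by 0.6 kcal/mol; toluene raises it by 0.4 kcal/mol: the second counts as about the same as in the gas phase.

For each solvent the two continuum models, the conductor-like one and SMD, give barriers within 0.5 kcal/mol of each other.

By charge is meant the IAO charge.

The labelled atoms are S8 and O4 of the ring, the methylene carbons C5 and C7, and the doubly bonded carbons C9 and C1; C5-S8 breaks, C7-O4 breaks, C5-C9 rises to a double bond, C1-C7 rises to a double bond, O4-S8 rises to a double bond, and C9-C1 drops to a single bond.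

Signs aside, the labelled atoms bear about as much charge at the transition state as at the reactant end of the path.

Of every 100 steps computed alike whose labelled atoms bear about as much charge, signs aside, at the transition state, acetonitrile in the conductor-like model lowers the barrier in 51, leaves it about the same in 33 and raises it in 16: this step is one of the 33 with about the same barrier; in SMD acetonitrile raises this step's barrier.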